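Start with what sits at the reacting atoms, and read it off this drawing: `Clc1cccc([C:2]#[N+:9][O-:4])c1.COC(=O)[C:1]#[C:3]C(F)(F)F>>COC(=O)[c:1]1[o:4][n:9][c:2](-c2cccc(Cl)c2)[c:3]1C(F)(F)F`. The step drawn here, read from left to right, is a 1,3-dipolar cycloaddition of a nitrile oxide to an alkyne.

What does the nitrile oxide carry? C2 bears a phenyl ring with a chlorine meta to the point of attachment, and C2 is triple-bonded to N9, which is single-bonded to O4. You see a formal positive charge on N9 and a formal negative charge on O4. And what about its partner? C1 and C3 are the two carbons of the alkyne's triple bond. C1 bears a methyl ester group, joined through the ester's carbonyl carbon, and C3 bears a trifluoromethyl group. Neither alkyne carbon carries a hydrogen.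

Now turn to the right-hand side. The product is an isoxazole, a five-membered ring of three carbons, one oxygen and one nitrogen, and you find no formal charges on it. Which bonds are gone? Nothing drawn breaks: C2-N9 and C3-C1, each drawn triple on the left, stand as ring bonds on the right. Which bonds are new? O4-C1 forms, and this places the ring oxygen on the carbon with the ester group. C2-C3 forms, and this joins the carbon with the chlorophenyl ring to the carbon with the trifluoromethyl group.

All energies are electronic energies in the gas phase; a reaction energy is the difference between the separate, relaxed molecules of the two sides; both levels are run on one set of geometries, from B3LYP-D3(BJ)/def2-SVP. This step's reaction energy is -83.9 kcal/mol at B3LYP-D3(BJ)/def2-SVP and -76.1 kcal/mol at B3LYP-D3(BJ)/def2-TZVP: the reaction energy shifts by +7.8 kcal/mol. In this class, with 231 steps counted, the median shift is +6.5 kcal/mol, with eight of ten between +5.4 kcal/mol and +7.7 kcal/mol; this step is among those counted and lies over that span. For a further step in this class, the reaction energy at B3LYP-D3(BJ)/def2-TZVP is estimated as the one at B3LYP-D3(BJ)/def2-SVP plus 6.5 kcal/mol; the margin is 1.2 kcal/mol, that span's farthest reach from its median; the margin tells how well the one level can stand in for the other in this class, not how accurate either is. For this step the rule yields -83.9 kcal/mol plus 6.5 kcal/mol, that is -77.4 kcal/mol; the value computed at B3LYP-D3(BJ)/def2-TZVP is -76.1 kcal/mol, 1.3 kcal/mol away, outside the margin. This step's reaction energy is better taken from ωB97M-V/def2-TZVP, which on the same geometries gives -87.8 kcal/mol.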